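`COC(=O)C[N+:1](=[CH2:2])[B-:5](F)(F)[CH2:9]/[CH:4]=[CH:8]/C`

The bonds to be made and broken are C8-C2, which forms, and C9-B5, which breaks, in `COC(=O)C[N+:1](=[CH2:2])[B-:5](F)(F)[CH2:9]/[CH:4]=[CH:8]/C>>COC(=O)C[N:1]([CH2:2][C@H:8](C)[CH:4]=[CH2:9])[B:5](F)F`. C4-C9 rises to a double bond, C8-C4 drops to a single bond, and N1-C2 also drops to a single bond. The allyl chain is attached to boron through C9 in the reactant and to C2 through C8 in the product, so its double bond has moved from one end of the chain to the other.

The step drawn here, read from left to right, is a transfer of the allyl group from boron to the imine carbon within the adduct of an allylborane with an imine, over a ring of six, giving an aminoborane. At the saddle point, the ring has the boat shape.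

How high is the saddle point? One saddle point can carry several correct numbers, and each depends on the kind of energy and the starting point of the count. Before any number comes the convention: unless the sentence names something else, read every energy as electronic energy at ωB97M-V/def2-TZVP on geometries from B3LYP-D3(BJ)/def2-SVP in the gas phase and every barrier as measured from the reactant at its lowest located minimum. The calculation finds a 16.2 kcal/mol barrier above the reactant at its lowest located minimum, in electronic energy at ωB97M-V/def2-TZVP//B3LYP-D3(BJ)/def2-SVP in the gas phase.

What happens to that number when vibrations enter? Zero-point energy is the vibrational energy that a molecule keeps even in its lowest vibrational state. Counting it in, the step has a 16.7 kcal/mol barrier above the reactant at its lowest located minimum, in electronic energy with zero-point energy at ωB97M-V/def2-TZVP//B3LYP-D3(BJ)/def2-SVP in the gas phase.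

And with thermal terms? Enthalpy brings a 15.9 kcal/mol barrier above the reactant at its lowest located minimum, in enthalpy at ωB97M-V/def2-TZVP//B3LYP-D3(BJ)/def2-SVP in the gas phase. Free energy brings an 18.5 kcal/mol barrier above the reactant at its lowest located minimum, in free energy (harmonic, 1 atm) at ωB97M-V/def2-TZVP//B3LYP-D3(BJ)/def2-SVP in the gas phase.

Does the handling of the low modes change the free energy? The treatment named after Grimme brings a 17.9 kcal/mol barrier above the reactant at its lowest located minimum, in free energy (low modes after Grimme, 1 atm) at ωB97M-V/def2-TZVP//B3LYP-D3(BJ)/def2-SVP in the gas phase.

What does the standard state do? The harmonic treatment then comes to an 18.5 kcal/mol barrier above the reactant at its lowest located minimum, in free energy (harmonic, 1 M) at ωB97M-V/def2-TZVP//B3LYP-D3(BJ)/def2-SVP in the gas phase. The low-mode treatment comes to a 17.9 kcal/mol barrier above the reactant at its lowest located minimum, in free energy (low modes after Grimme, 1 M) at ωB97M-V/def2-TZVP//B3LYP-D3(BJ)/def2-SVP in the gas phase.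

From where is the climb counted? The minimum at the reactant end of the path is a starting point of its own. Counted from there, the step has a 15.4 kcal/mol barrier above the minimum at the reactant end of the path, in electronic energy at ωB97M-V/def2-TZVP//B3LYP-D3(BJ)/def2-SVP in the gas phase.

Where does the step lead? It ends at `C=C[C@@H](C)CN(CC(=O)OC)B(F)F`, in which nitrogen carries the difluoroboryl group and boron no longer holds the allyl chain.

The step has a reaction energy of -23.8 kcal/mol between the minima at the two ends of the path, in electronic energy at B3LYP-D3(BJ)/def2-SVP in the gas phase.

It also has a reaction energy of -25.1 kcal/mol between the minima at the two ends of the path, in electronic energy at ωB97M-V/def2-TZVP//B3LYP-D3(BJ)/def2-SVP in the gas phase.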